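`[H]/N=[C:5](/[CH:7]=[CH:4]\C)[NH2:1]`

Question: what does replacing the hydrogen on N1 by a hydroxy group do to the shift of that nitrogen from C5 to C4, and what does each transition state show?

Read the structures as drawn. In the hydrogen member, `[H]/N=[C:5](/[CH:7]=[CH:4]\C)[NH2:1]`, N1 is an amino nitrogen bonded to C5, which also carries the imine nitrogen and C7. C7 is double-bonded to C4, and C4 bears a methyl group. In the product `C[C@@H:4]([CH:7]=[C:5]=N)[NH2:1]` N1 sits on C4. The bond N1-C4 forms and C5-N1 breaks, C7-C4 drops to a single bond and C5-C7 rises to a double bond, and the four reacting atoms make a ring of four at the saddle point. The hydroxy member, `[H]/N=[C:5](/[CH:7]=[CH:4]\C)[NH:1]O` giving `C[CH:4]([CH:7]=[C:5]=N)[NH:1]O`, has the same skeleton. The one change stands on N1 itself, the atom that is part of both the forming and the breaking bond.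

The forecaster reasoned that the lone pair on the amino nitrogen delocalises into the amidine unit and stabilises the reactant. It reasoned that a hydroxy group would weaken this donation, so that the hydroxy reactant should have less to give up when the nitrogen leaves the amidine carbon. The forecaster thought that a nitrogen next to an oxygen lone pair would also be the better nucleophile toward the alkene carbon. The forecaster concluded that both effects should favour the hydroxy member, with a gap of limited size expected.

For the energies, barriers are counted from the reactant as the data set optimised it on its own; unless something else is named they are given in electronic energy, in the gas phase, at B3LYP-D3/TZVP. The energies are the RGD1 data set's own, at B3LYP-D3/TZVP; the set assigned each saddle point to its reaction with a trained classifier and reports no path followed from any of them at a DFT level; bond orders and charges are ours, at B3LYP-D3(BJ)/def2-SVP on the data set's geometries. The calculation gives the effect of the change directly: the barrier in electronic energy at B3LYP-D3/TZVP in the gas phase (above the reactant as the data set optimised it on its own) of the hydroxy member lies 8.8 kcal/mol below that of the hydrogen member. On the two barriers: the blind forecast that the hydroxy member would have the lower barrier holds: the barrier in electronic energy at B3LYP-D3/TZVP in the gas phase (above the reactant as the data set optimised it on its own) for the hydroxy member, 59.5 kcal/mol, is lower than that for the hydrogen member, 68.3 kcal/mol. On the size of the gap: the blind forecast of 3.0 kcal/mol for the gap by which the hydroxy member would lie below the other, both barriers taken in electronic energy at B3LYP-D3/TZVP in the gas phase (above the reactant as the data set optimised it on its own), came out 5.8 kcal/mol too small.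

Now the two saddle points, side by side. The bond to ask about next is the one from N1 to the amidine carbon: C5-N1 at the transition state of the hydrogen member, 1.55 Å, and N1-C5 at the transition state of the hydroxy member, 1.56 Å, are about the same. For the new bond, N1-C4 at the transition state of the hydroxy member, 1.84 Å, is shorter than that bond at the transition state of the hydrogen member, 1.89 Å.

For what comes next, by bond order is meant the Wiberg bond order in the IAO basis, by charge the IAO charge, at B3LYP-D3(BJ)/def2-SVP on the data set's geometries. Within each member, at the transition state of the hydrogen member, C5-N1 is less advanced than N1-C4, and at the transition state of the hydroxy member, N1-C4 is further along than N1-C5. On position, the transition state is central in both members.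

The charges come next, beginning with the substituted atom: the charge on N1 at the transition state of the hydroxy member, -0.08 e, is more positive than that at the transition state of the hydrogen member, -0.39 e. On the carbon that N1 is bonded to in the reactant, the charge on C5 at the transition state of the hydrogen member, 0.23 e, and that at the transition state of the hydroxy member, 0.21 e, are about the same. On the carbon that N1 is bonded to in the product, the charge on C4 at the transition state of the hydrogen member, 0.08 e, is more positive than that at the transition state of the hydroxy member, 0.04 e.

Finally the two sides of the step: the reaction energy in electronic energy at B3LYP-D3/TZVP in the gas phase (between the molecules of the two sides, each as the data set optimised it on its own) for the hydroxy member, 17.0 kcal/mol, is lower than that for the hydrogen member, 19.4 kcal/mol.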